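`C[B:1](C)[CH2:3]/[CH:2]=[CH:4]/c1ccncc1`

I start with what hangs where. B1 carries two methyl groups and sits on the methylene carbon C3. C3 is joined to C2, and C2 is double-bonded to C4. C4 bears a pyridine ring. That ring has six atoms, one of them nitrogen. So B1 stands at one end of the three-carbon chain C3, C2, C4, and the ring stands at the other end.

Here is the step as drawn: `C[B:1](C)[CH2:3]/[CH:2]=[CH:4]/c1ccncc1>>C[B:1](C)[C@H:4](c1ccncc1)[CH:2]=[CH2:3]`.

As drawn, from left to right, this step is a 1,3-borotropic shift of an allylboron compound.

I do the bookkeeping now. B1-C4 forms and B1-C3 breaks. C2-C4 drops to a single bond, and C3-C2 rises to a double bond. On the right, B1 and the ring share C4, and C3 is a terminal methylene. That much is fixed by the drawing.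

What would a forecaster make of this? The forecaster reasoned that the ring would conjugate with the alkene in the reactant and that this conjugation would be lost once C4 became tetrahedral. It reasoned that the ring would also draw density from C4 and impede bond formation there. One would expect from this a barrier above that of a simple allyl case. The forecaster expected B1-C4 to change before B1-C3, through the pi system. It pictured a single bridged transition state and no intermediate, so the path should run in one stage. The forecaster concluded that the transition state would be central.

Now I walk the path. What follows is electronic energy at B3LYP-D3(BJ)/def2-SVP in the gas phase wherever nothing else is named, with each barrier counted from the minimum at the reactant end of the path. Bond orders are Wiberg bond orders in the IAO basis.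

I look at B1 and its distances to C4 and C3. At 2% of the stretch of the path in which the bonds change the electronic energy at B3LYP-D3(BJ)/def2-SVP in the gas phase is 3.7 kcal/mol above the minimum at the reactant end of the path, with B1-C4 at 2.73 Å (bond order 0.10), B1-C3 at 1.60 Å (0.92).

Where does the transition state lie? The transition state comes at 66% of the stretch of the path in which the bonds change. The blind forecast that the transition state would be central holds: judged by how far the bond changes have come at the transition state, 59% on average (under 40% early, over 60% late), the transition state is central; the per cent of the stretch says where it lies on the way, which is another measure.

Next I take each boron bond on its own. B1-C4 reaches half of its change at 58% of the stretch of the path in which the bonds change, and B1-C3 reaches half of its change at 65% of that stretch.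

Do B1-C4 and B1-C3 change together or one after the other? The blind forecast that B1-C4 would change before B1-C3 along the path has the numbers leaning its way: they put B1-C4 ahead, though not by enough on every measure for a firm call.

How high is the climb? The calculation gives a 12.5 kcal/mol barrier in electronic energy above the minimum at the reactant end of the path at ωB97M-V/def2-TZVP//B3LYP-D3(BJ)/def2-SVP in the gas phase. Beside it stands a 15.8 kcal/mol barrier in electronic energy above the minimum at the reactant end of the path at B3LYP-D3(BJ)/def2-SVP in the gas phase. The blind forecast of 22.0 kcal/mol for the barrier in electronic energy above the minimum at the reactant end of the path at B3LYP-D3(BJ)/def2-SVP in the gas phase came out 6.2 kcal/mol too high.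

That leaves the shape of the path, so I commit to that next. The blind forecast that the path would run in one stage holds: along the path the bonds change in one stage.

I go back to B1, with C4 and C3 once more, on the far side of the saddle point. At 98% of the stretch of the path in which the bonds change the electronic energy at B3LYP-D3(BJ)/def2-SVP in the gas phase is 8.8 kcal/mol above the minimum at the reactant end of the path, with B1-C4 at 1.61 Å (bond order 0.87), B1-C3 at 2.63 Å (0.12).

At 98% of that stretch the path is not yet at its end: the energy there lies 3.4 kcal/mol above the minimum at the product end of the path. The step carries a reaction energy in electronic energy between the minima at the two ends of the path at B3LYP-D3(BJ)/def2-SVP in the gas phase that comes to 5.4 kcal/mol.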